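Look at the drawing: `CO[C:2]1=[CH:5][C:4](=O)[C@H:8]1c1ccco1>>CO/[C:2]([CH:5]=[C:4]=O)=[CH:8]/c1ccco1`. The reactant is built on a four-membered carbon ring that carries a furan ring. What sits where? C8 bears the furan ring and one hydrogen. Its neighbour C4 is the carbonyl carbon, with its oxygen. C2, the other neighbour of C8, bears the methoxy group and is doubly bonded to C5, which bears one hydrogen and joins C2 to C4.

Now compare the two sides. C4-C8 breaks, and the ring is gone. C4-C5 rises to a double bond, so C4 ends up with two double bonds, one to oxygen and one to C5. C2-C8 rises to a double bond, and C5-C2 drops to a single bond. The methoxy group stays on C2, and the furan ring stays on C8.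

As drawn, from left to right, this step is an electrocyclic ring opening of a cyclobutenone to a vinylketene.

That tells you which bonds change, and it leaves two questions open. How high is the saddle point between these two structures? And when someone quotes the barrier, what number do you get as the kind of energy changes?

Let us fix the ground rules: the level is ωB97M-V/def2-TZVP//B3LYP-D3(BJ)/def2-SVP in the gas phase, the energies are given in electronic energy and a barrier is counted from the minimum at the reactant end of the path, unless something else is named. For the opening of the ring, the calculation finds a 27.0 kcal/mol barrier at ωB97M-V/def2-TZVP//B3LYP-D3(BJ)/def2-SVP in the gas phase, in electronic energy, above the minimum at the reactant end of the path.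

Now walk through the other kinds of energy, one at a time. Zero-point energy is the vibrational energy that every molecule retains at absolute zero. Include it and the step has a 25.3 kcal/mol barrier at ωB97M-V/def2-TZVP//B3LYP-D3(BJ)/def2-SVP in the gas phase, in electronic energy with zero-point energy, above the minimum at the reactant end of the path.

What about enthalpy? You get a 25.3 kcal/mol barrier at ωB97M-V/def2-TZVP//B3LYP-D3(BJ)/def2-SVP in the gas phase, in enthalpy, above the minimum at the reactant end of the path.

And free energy? Here you meet a 25.3 kcal/mol barrier at ωB97M-V/def2-TZVP//B3LYP-D3(BJ)/def2-SVP in the gas phase, in free energy (harmonic, 1 atm), above the minimum at the reactant end of the path. Put as a shift, going from electronic energy to free energy (harmonic, 1 atm) at B3LYP-D3(BJ)/def2-SVP in the gas phase lowers the barrier, counted from the minimum at the reactant end of the path, by 1.7 kcal/mol.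

Does the handling of the low modes enter? The step shows a 25.3 kcal/mol barrier at ωB97M-V/def2-TZVP//B3LYP-D3(BJ)/def2-SVP in the gas phase, in free energy (low modes after Grimme, 1 atm), above the minimum at the reactant end of the path.

Last comes the standard state. With that choice you have a 25.3 kcal/mol barrier at ωB97M-V/def2-TZVP//B3LYP-D3(BJ)/def2-SVP in the gas phase, in free energy (harmonic, 1 M), above the minimum at the reactant end of the path.

Where does the step lead? It leads to `CO/C(C=C=O)=C/c1ccco1`, the open chain with its ketene end. The path has a reaction energy of 5.6 kcal/mol at ωB97M-V/def2-TZVP//B3LYP-D3(BJ)/def2-SVP in the gas phase, in electronic energy, between the minima at the two ends of the path. The calculation also gives a reaction energy of 0.5 kcal/mol at B3LYP-D3(BJ)/def2-SVP in the gas phase, in electronic energy, between the minima at the two ends of the path.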